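In `c1(ccccc1)OC[C@@]1(c2ccccc2)OC(=O)[C:7](C1)=[CH2:8].F[C:1](F)F>>C(Oc1ccccc1)[C@@]1(C[C:7]([CH2:8][C:1](F)(F)F)C(=O)O1)c1ccccc1`, the alkene carbon C7 bears the carbonyl carbon of the ester group and a ring methylene group, whereas C8 is a methylene end and C1 carries three fluorine atoms. The substrate holds a five-membered ring that contains the ester group, and the ring carbon bonded to the ester oxygen carries a phenyl group and a phenoxymethyl group. What happens here is an attack of a carbon radical at the unsubstituted end of an alkene that bears a carbonyl group. C8-C1 forms as a new bond, and C8-C7 falls to a single bond. In the product the unpaired electron sits on C7.

The forecaster reasoned that a strong carbon-carbon bond would replace a weak pi bond and give a stabilised radical. The forecaster concluded that this driving force should mean an early transition state, with the alkene scarcely distorted and the forming bond long. Attack at C8 was thought to be easy, because the phenyl and phenoxymethyl groups would shield that carbon only weakly. The forecaster reasoned that the free energy barrier should carry no association penalty, while the stiffening of soft modes should add to the electronic barrier.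

The geometry of the alkene enters with C8-C7 at 1.32 Å at the path's reactant end. The optimised structures then give C8-C1 of length 2.48 Å in the transition state and C8-C7 at 1.34 Å at the transition state. The guess of 2.40 Å for C8-C1 ended up 0.08 Å too short. The geometry of the new radical shows C8-C1 at 1.52 Å at the end of the path and C8-C7 at 1.48 Å at the end of the path.

For the energies, gas-phase free energy (298 K and 1 atm, low modes after Grimme) is meant, counted from the two partners' complex. Both energies and geometries were computed with a neural network potential, OrbMol v2. The computation returns a barrier that comes to 2.7 kcal/mol. The blind forecast of 3.0 kcal/mol for the barrier was 0.3 kcal/mol too high. For the whole step, the computed result is a reaction energy of -39.3 kcal/mol between the minima at either end. The start is one located arrangement of the partners, in one conformer, which need not be the lowest. The potential was trained to match ωB97M-V/def2-TZVPD.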